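`CC(=O)OC[C@:3]1([Cl:2])[N:6]=[N:8]1`

Notes on the drawing: the reacting carbon, C3, carries Cl2 and a methylene, and that methylene links it through oxygen to the ester group, while its two remaining bonds are to N6 and N8. The step as drawn: `CC(=O)OC[C@:3]1([Cl:2])[N:6]=[N:8]1>>CC(=O)OC[C:3][Cl:2].[N:6]#[N:8]`. The step drawn here, read from left to right, is a loss of dinitrogen from a diazirine to a carbene. On the left stands one molecule, the diazirine. Its ring has three atoms, two of them nitrogen, and those two share a double bond. N6 and N8 carry no other substituent. On the right stand two molecules: the carbene `CC(=O)OC[C:3][Cl:2]` and dinitrogen `[N:6]#[N:8]`. C3-N6 breaks and C3-N8 breaks. The product side has no bond between two atoms that were unbonded on the left. What is new there is the third bond between N6 and N8, double in the ring and triple in dinitrogen. In the carbene, C3 has two bonds. The ester oxygen stands two bonds from C3, through the methylene. Neither side has a formal charge as drawn. Both reaction energies are taken between the separate, relaxed molecules of the two sides, the reactant side's energy being taken off the product side's; the level is B3LYP-D3(BJ)/def2-SVP in the gas phase, for geometries and harmonic frequencies too; throughout this class one molecule becomes two. In electronic energy the reaction energy is 11.3 kcal/mol, with zero-point energy 7.2 kcal/mol: this step's correction comes to -4.1 kcal/mol. Every vibration keeps some energy even at absolute zero, its zero-point energy; where one molecule splits, some of its vibrations turn into translation and rotation of the two parts, which takes from the product side's zero-point energy. Class aside, over 8,144 computed steps in which one molecule becomes two, none larger than 24 non-hydrogen atoms, around a median of -3.8 kcal/mol, four in five of the corrections lie from -5.0 kcal/mol to -2.4 kcal/mol; without a class to go by, the estimate is the electronic reaction energy less 3.8 kcal/mol, give or take 1.4 kcal/mol. The 107 steps counted for this class have their median correction at -4.1 kcal/mol, and four in five of the corrections lie between -4.4 kcal/mol and -3.2 kcal/mol; this step lies inside that range. With the class known, take 4.1 kcal/mol off a further step's electronic reaction energy to get the one with zero-point energy, with a margin of 0.9 kcal/mol, as far as that range reaches from the median; both margins are on the correction between the two kinds of energy, neither on the level's own error. On this step the coarser rule gives 7.5 kcal/mol against 7.2 kcal/mol computed: 0.3 kcal/mol apart, inside the coarser rule's margin of 1.4 kcal/mol. With the class's median, 11.3 kcal/mol less 4.1 kcal/mol, the estimate for this step, 7.2 kcal/mol, meets the computed value to the tenth; the nearer estimate is the class's. This step's electronic reaction energy is better taken from ωB97M-V/def2-TZVP, which on the same geometries gives +5.5 kcal/mol.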